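`Cl/[CH:2]=[CH:9]/[CH:8]=[CH2:5].FC(F)[CH:6]=[O:1]`

Trade the difluoromethyl group on C6 of the aldehyde for an acetoxymethyl group: what does that one swap do to the barrier, and what does it do to the two new bonds at the transition state?

Drawn out, the difluoromethyl member is `Cl/[CH:2]=[CH:9]/[CH:8]=[CH2:5].FC(F)[CH:6]=[O:1]>>FC(F)[C@@H:6]1[CH2:5][CH:8]=[CH:9][C@H:2](Cl)[O:1]1`. The acetoxymethyl member keeps the same diene, `[CH2:5]=[CH:8]/[CH:9]=[CH:2]/Cl`, and takes `CC(=O)OC[CH:6]=[O:1]` as its partner. Reading the labels: C5 is the methylene end of the diene, C2 is the end carrying chlorine, and C6 and O1 are the carbonyl pair of the partner. Two bonds form, C5-C6 and C2-O1, and a six-membered ring closes. In the drawing, C6-O1, C5-C8 and C9-C2 each drop to a single bond, and C8-C9 rises to a double bond.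

The group that changes stands directly on C6, an atom that gains a bond. O1 is its neighbour and gains a bond as well, while the diene stays untouched. Two things are open. How high is the barrier in each member? And at the transition state, does the swap show up in C5-C6, at the substituted carbon, or in C2-O1, one atom further off?

For the energies, energies are given in electronic energy at ωB97M-V/def2-TZVP//B3LYP-D3(BJ)/def2-SVP in the gas phase and a barrier is counted from the separated molecules, unless something else is named. In the calculation, from the difluoromethyl member to the acetoxymethyl member the barrier in electronic energy above the separated molecules at ωB97M-V/def2-TZVP//B3LYP-D3(BJ)/def2-SVP in the gas phase goes up by 4.3 kcal/mol, from 17.9 kcal/mol to 22.2 kcal/mol.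

Now the transition states. For this part, by bond order is meant the Wiberg bond order in the IAO basis, by charge the IAO charge, at B3LYP-D3(BJ)/def2-SVP. Start at the substituted carbon. The optimised structures have C5-C6 at 1.94 Å and C2-O1 at 2.20 Å at the transition state of the difluoromethyl member, against C5-C6 at 1.97 Å and C2-O1 at 2.11 Å at the transition state of the acetoxymethyl member. Set side by side, the two members are about the same in the C5-C6 distance, the charge on C5, the charge on C2 and the charge on O1, all at the transition state. Staying on the carbon that carries the group, the calculation places 0.14 e on C6 at the transition state of the difluoromethyl member, against 0.16 e on C6 at the transition state of the acetoxymethyl member.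

Next question, one atom away from the group: how long is C2-O1? C2-O1 at the transition state of the difluoromethyl member, 2.20 Å, is longer than that bond at the transition state of the acetoxymethyl member, 2.11 Å. And which bond has come further inside each member? C5-C6 is further along than C2-O1 at the transition state of the difluoromethyl member, and at the transition state of the acetoxymethyl member, C2-O1 is less advanced than C5-C6. As for the place on the path, the transition state is early in both members.

Where does the step end, once the ring is closed? In the calculation, the reaction energy in electronic energy between the separate, relaxed molecules of the two sides at ωB97M-V/def2-TZVP//B3LYP-D3(BJ)/def2-SVP in the gas phase for the acetoxymethyl member, -31.4 kcal/mol, is higher than that for the difluoromethyl member, -35.2 kcal/mol. One further line for later: the computed values also have it that the barrier in electronic energy above the separated molecules at B3LYP-D3(BJ)/def2-SVP in the gas phase for the acetoxymethyl member, 16.5 kcal/mol, is higher than that for the difluoromethyl member, 11.8 kcal/mol.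

Does the C2-O1 distance at the transition state go along with the barrier here?

In this pair the lower barrier in electronic energy above the separated molecules at ωB97M-V/def2-TZVP//B3LYP-D3(BJ)/def2-SVP in the gas phase goes with the longer C2-O1 distance at the transition state.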